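`C[C:9](=[CH2:8])[N:7](C)/[CH:3]=N/O`

The forecaster reasoned that C3 moves by two positions along the enamine unit, from nitrogen to the terminal carbon. The structures themselves are quickly read. In the reactant `C[C:9](=[CH2:8])[N:7](C)/[CH:3]=N/O`, C3 carries the oxime group and is bonded to N7, which also bears a methyl group and is bonded to C9. C9 holds a methyl group and a double bond to the methylene carbon C8. In the product `C/[C:9]([CH2:8]/[CH:3]=N/O)=[N:7]\C`, C3 is bonded to C8. Between the two pictures C8-C3 forms and C3-N7 breaks. C9-N7 rises to a double bond, and C8-C9 drops to a single bond. The four reacting atoms C3, N7, C9 and C8 make up a ring of four atoms at the saddle point.

The forecaster argued that such a tight ring with four shifting electrons should be electronically unfavourable for a thermal shift. It reasoned that the barrier should therefore be high. The forecaster thought that the oxime group on C3 could spread out the charge building up there, and that the nitrogen N7 should make C8 nucleophilic toward C3. It expected these effects to temper the barrier somewhat. On the balance of the two sides, the forecaster judged that trading the carbon-carbon double bond for a carbon-nitrogen double bond should cost about as much as it returns. It concluded that the transition state should be central. The forecaster pictured both partial bonds as stretched by comparable amounts, with the forming carbon-carbon contact expected to be the longer of the two.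

The geometry comes next. At the saddle point the calculation gives lengths of 1.80 Å for C8-C3 and 1.54 Å for C3-N7 at the transition state. A word on definitions is needed for what follows: the charges are IAO charges and the bond orders are of Wiberg's kind, in the IAO basis, at B3LYP-D3(BJ)/def2-SVP on the data set's geometries. For the two bonds to C3 the calculation gives a C8-C3 bond order of 0.68 at the transition state and a C3-N7 bond order of 0.80. For the two bonds of the bridge through C9 it gives a C9-N7 bond order of 1.59 and a C8-C9 bond order of 1.14. On how far each bond to C3 has come: C8-C3 has made 67% of its change in bond order, and C3-N7 has made 31% of its change in bond order. On the comparison of the two: C8-C3 is further along than C3-N7 at the transition state. Averaged over the pair, the two forming and breaking bonds have made 49% of their change in bond order on average at the transition state, and the calculation assigns a synchronicity of 0.63 at the transition state. The charges it gives for the migrating carbon and its new partner are 0.12 e on C3 at the transition state and -0.37 e on C8.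

The energies need their convention stated: unless something else is named, an energy here is an electronic energy at B3LYP-D3/TZVP in the gas phase, and a barrier is counted from the reactant as the data set optimised it on its own. The energies are the RGD1 data set's own, at B3LYP-D3/TZVP; the set assigned the saddle point to this reaction with a trained classifier and reports no path followed from it at a DFT level; bond orders and charges are ours, at B3LYP-D3(BJ)/def2-SVP on the data set's geometries. What is shown is thus a saddle point with its two assigned sides. For the forward step the calculation gives a barrier of 59.8 kcal/mol in electronic energy at B3LYP-D3/TZVP in the gas phase (above the reactant as the data set optimised it on its own). The balance between the two sides comes out as a reaction energy of -0.8 kcal/mol in electronic energy at B3LYP-D3/TZVP in the gas phase (between the molecules of the two sides, each as the data set optimised it on its own). For the way back the calculation gives a 60.6 kcal/mol reverse barrier in electronic energy at B3LYP-D3/TZVP in the gas phase (above the product as the data set optimised it on its own).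

The verdicts can now be taken item by item. On the height of the barrier: the blind forecast of 41.0 kcal/mol for the barrier in electronic energy at B3LYP-D3/TZVP in the gas phase (above the reactant as the data set optimised it on its own) came out 18.8 kcal/mol too low. On the position of the saddle point between the two sides: the blind forecast that the transition state would be central holds: the transition state is central. On the forming bond: the blind forecast of 2.15 Å for C8-C3 at the transition state came out 0.35 Å too long. On the breaking bond: the forecast of 2.05 Å for C3-N7 came out 0.51 Å too long.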